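In the step `CC(=O)[C:1]1=[CH:11][C@:3]2(C(F)(F)F)[CH:5]=[CH:2][C@H:4]1[C:9](=O)[O:10]2>>O=[C:9]=[O:10].CC(=O)[c:1]1[cH:4][cH:2][cH:5][c:3](C(F)(F)F)[cH:11]1`, C3 carries the trifluoromethyl group and the bridging oxygen O10, and C4 carries one hydrogen and the carbonyl carbon C9. C1, the ring neighbour of C4, carries the acetyl group, and its double bond runs to C11, the ring neighbour of C3. The other double bond of the six-membered carbocycle joins C2 and C5. C9 and O10 form a lactone bridge across that ring from C4 to C3.

As drawn, from left to right, this step is a retro-Diels-Alder loss of carbon dioxide from the bicyclic adduct of a 2-pyrone and an alkyne.

Two bonds break, C4-C9 and C3-O10. C9 and O10 leave as carbon dioxide, and the six-membered ring remains as a benzene ring bearing the acetyl and trifluoromethyl groups.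

From these structures one would expect a strongly negative reaction energy, since the products would gain a benzene ring and a very stable small molecule. The forecaster reasoned that release of the tense lactone bridge should add to that gain. The forecaster reasoned that the transition state would already enjoy part of the ring's stabilisation, and that this should lower the barrier.

Barriers are counted from the reactant at its lowest located minimum; unless something else is named they are given in electronic energy, in the gas phase, at ωB97M-V/def2-TZVP//B3LYP-D3(BJ)/def2-SVP. The calculation finds a barrier of 22.5 kcal/mol in electronic energy above the reactant at its lowest located minimum at ωB97M-V/def2-TZVP//B3LYP-D3(BJ)/def2-SVP in the gas phase. The blind forecast of 26.0 kcal/mol for the barrier in electronic energy above the reactant at its lowest located minimum at ωB97M-V/def2-TZVP//B3LYP-D3(BJ)/def2-SVP in the gas phase came out 3.5 kcal/mol too high.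

The other kinds of energy can now be taken one at a time. Zero-point motion enters next, and the step then shows a barrier of 20.9 kcal/mol in electronic energy with zero-point energy above the reactant at its lowest located minimum at ωB97M-V/def2-TZVP//B3LYP-D3(BJ)/def2-SVP in the gas phase. The enthalpy comes in as a barrier of 21.1 kcal/mol in enthalpy above the reactant at its lowest located minimum at ωB97M-V/def2-TZVP//B3LYP-D3(BJ)/def2-SVP in the gas phase.

Activation in the thermodynamic sense, the quantity that enters a rate constant, weighs heat against entropy on the way to the saddle point. The harmonic treatment yields a barrier of 20.5 kcal/mol in free energy (harmonic, 1 atm) above the reactant at its lowest located minimum at ωB97M-V/def2-TZVP//B3LYP-D3(BJ)/def2-SVP in the gas phase. A change of standard state gives a barrier of 20.5 kcal/mol in free energy (harmonic, 1 M) above the reactant at its lowest located minimum at ωB97M-V/def2-TZVP//B3LYP-D3(BJ)/def2-SVP in the gas phase. Low modes handled after Grimme give a barrier of 20.7 kcal/mol in free energy (low modes after Grimme, 1 atm) above the reactant at its lowest located minimum at ωB97M-V/def2-TZVP//B3LYP-D3(BJ)/def2-SVP in the gas phase. With the same change of standard state, the step has a barrier of 20.7 kcal/mol in free energy (low modes after Grimme, 1 M) above the reactant at its lowest located minimum at ωB97M-V/def2-TZVP//B3LYP-D3(BJ)/def2-SVP in the gas phase.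

The zero of the count is a choice as well. The minimum at the reactant end of the path serves as a starting point of its own, and there the calculation has a barrier of 22.5 kcal/mol in electronic energy above the minimum at the reactant end of the path at ωB97M-V/def2-TZVP//B3LYP-D3(BJ)/def2-SVP in the gas phase.

What remains is where the step leads. The path ends with a reaction energy in electronic energy between the minima at the two ends of the path at ωB97M-V/def2-TZVP//B3LYP-D3(BJ)/def2-SVP in the gas phase that comes to -48.5 kcal/mol. The same two ends also show a reaction energy in electronic energy between the minima at the two ends of the path at B3LYP-D3(BJ)/def2-SVP in the gas phase that comes to -54.4 kcal/mol. The count over both sides yields a reaction energy in electronic energy between the separate, relaxed molecules of the two sides at ωB97M-V/def2-TZVP//B3LYP-D3(BJ)/def2-SVP in the gas phase that comes to -45.1 kcal/mol. On this balance, the blind forecast of -42.0 kcal/mol for the reaction energy in electronic energy between the separate, relaxed molecules of the two sides at ωB97M-V/def2-TZVP//B3LYP-D3(BJ)/def2-SVP in the gas phase came out 3.1 kcal/mol too high.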